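How high is the barrier of this step, and how long are the changing bonds at its transition state?

Let us begin with the drawn structures: `[C@@H:2]1(c2ccc(OC)cc2)N(C(=O)c2ccc(OC)cc2)C([C@@H]1CCCc1ccccc1)=O.c12ccccc1C([N:4](C2=O)[O:8])=O>>C(CC[C@@H]1[C:2](c2ccc(OC)cc2)N(C1=O)C(c1ccc(OC)cc1)=O)c1ccccc1.O=C1c2ccccc2C(=O)[N:4]1[OH:8]`. This is a hydrogen atom transfer to the phthalimide N-oxyl radical. On the left, the substrate has a four-membered ring that holds a nitrogen and a carbonyl group. That ring nitrogen also carries a methoxybenzoyl group. C2 is a ring carbon bonded to the ring nitrogen, and it bears H2 and a para-methoxyphenyl group. The phthalimide oxyl has O8 on N4. Between the two sides, C2-H2 breaks and H2-O8 forms.

Now picture someone reasoning from these drawings alone. The forecaster had the drawings, the bonds that change, the method and what was asked, and no number. It reasoned that O8 would act as an electrophilic radical centre. It expected C2-H2 to be activated, since the radical at C2 would be benzylic with help from the para methoxy group. It also expected the nitrogen neighbour to offer some stabilisation, but it thought the two acyl groups would make the donation poor. It argued that the four-membered ring would resist the flattening of C2 and limit overlap with the aryl ring. It judged that the new H2-O8 bond would be only moderately strong and that the transfer would be slightly downhill. It expected some charge transfer toward the oxyl to help at the saddle point. It expected the loss of stretching zero-point energy to lower the electronic barrier slightly, and it expected the tighter transition state to raise the free energy by a comparable or slightly larger amount. It concluded with one value for the barrier. It then reasoned that a slightly downhill step should have a nearly central transition state, a little early. It guessed a length for each of the two bonds, and it expected H2-O8 to be somewhat longer than a symmetric position would give.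

Now for the height of the step: gas-phase free energy (low modes after Grimme, 298 K, 1 atm) is meant, measured from the partners' complex. OrbMol v2 (a neural network potential) supplied energies and geometries. The potential approximates ωB97M-V with def2-TZVPD. Electronic energies were corrected by a small network taught on like steps at the potential's target DFT level. The calculation shows an activation barrier of 22.1 kcal/mol. The blind guess of 13.0 kcal/mol for the barrier ended up 9.1 kcal/mol too low. The step itself comes with an 11.0 kcal/mol reaction energy, from the first minimum to the last, the products staying together as one complex. At this level and between these minima the step is uphill, so the guess of a slightly downhill transfer did not hold. Just one starting conformer and arrangement of the partners was followed.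

Look next at the bond between the nitrogen and the oxygen of the oxyl. Across the three structures we find N4-O8 measuring 1.25 Å at the path's reactant end, N4-O8 measuring 1.33 Å at the transition state and N4-O8 measuring 1.37 Å at the product end.

Now the bond that breaks. The optimised structures have C2-H2 at 1.09 Å at the start of the path and C2-H2 measuring 1.31 Å in the transition state. The guess of 1.28 Å for C2-H2 came out 0.03 Å too short.

That leaves the bond that forms. Here the calculation gives H2-O8 at 0.98 Å at the product end and H2-O8 measuring 1.24 Å in the transition structure. The forecast of 1.24 Å for H2-O8 was right to the printed digit. The thermal terms were taken from the uncorrected potential.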